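`COC(=O)[C:3]1=[CH:5]C[CH:9]=[CH:1]1.CCC[CH:8]=[O:7]`

How far does the barrier of one saddle point differ when I take it from level to level?

Start with the ring of six reacting atoms at the saddle point: going round it, C5, C3, C1, C9, O7 and C8. The step as drawn is `COC(=O)[C:3]1=[CH:5]C[CH:9]=[CH:1]1.CCC[CH:8]=[O:7]>>CCC[C@H:8]1[C@@H:5]2C[C@@H:9]([CH:1]=[C:3]2C(=O)OC)[O:7]1`. The step drawn here, read from left to right, is a hetero-Diels-Alder reaction of a diene with a heterodienophile.

Read the left side with me. The ring molecule has five carbons in its ring, the ester group on C3, double bonds at C5-C3 and C1-C9, and a methylene carbon between C5 and C9. The other partner carries a propyl chain on C8, and C8-O7 is its double bond. Now read across the arrow. Two bonds form, C5-C8 and C9-O7. C8-O7 drops to a single bond, C5-C3 drops to a single bond, and C1-C9 drops to a single bond, while C3-C1 rises to a double bond. In the product, O7 links C8 to C9, and the ester group still stands on C3. The methylene carbon stays outside the ring of reacting atoms. The transition state is endo, with propyl as the reference group.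

The saddle point and the minima on both sides were optimised at B3LYP-D3(BJ)/def2-SVP, and every other level here is a single point on those geometries. That gives you three things to ask. What does each other level do to the barrier? How high is the barrier at each level? What does the reaction energy come to at each level?

The setting, unless another is named: electronic energy, B3LYP-D3(BJ)/def2-SVP, the gas phase, with a barrier measured from the separated molecules.

Take the shifts one at a time. Begin with a change of functional on the same basis set: going from B3LYP-D3(BJ)/def2-SVP to PBE0-D3(BJ)/def2-SVP//B3LYP-D3(BJ)/def2-SVP, in electronic energy in the gas phase, lowers the barrier, counted from the separated molecules, by 2.8 kcal/mol. Next, functional and basis set are both new: going from B3LYP-D3(BJ)/def2-SVP to ωB97M-V/def2-TZVP//B3LYP-D3(BJ)/def2-SVP, in electronic energy in the gas phase, raises the barrier, counted from the separated molecules, by 4.4 kcal/mol. The remaining two levels share one functional and differ in basis set. With the first of this pair, going from B3LYP-D3(BJ)/def2-SVP to ωB97X-D/6-311+G(d,p)//B3LYP-D3(BJ)/def2-SVP, in electronic energy in the gas phase, raises the barrier, counted from the separated molecules, by 5.0 kcal/mol. With the second, going from B3LYP-D3(BJ)/def2-SVP to ωB97X-D/def2-TZVP//B3LYP-D3(BJ)/def2-SVP, in electronic energy in the gas phase, raises the barrier, counted from the separated molecules, by 6.6 kcal/mol.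

Now the barriers themselves, in the same sequence of levels. Level after level on the same structures (the saddle point and the minima on both sides, from B3LYP-D3(BJ)/def2-SVP), the barrier in electronic energy above the separated molecules in the gas phase reads 17.1 kcal/mol at B3LYP-D3(BJ)/def2-SVP, 14.3 kcal/mol at PBE0-D3(BJ)/def2-SVP, 21.5 kcal/mol at ωB97M-V/def2-TZVP, 22.1 kcal/mol at ωB97X-D/6-311+G(d,p) and 23.7 kcal/mol at ωB97X-D/def2-TZVP.

Then turn to the far end of the path, the product against the two starting molecules. On the geometry's own level, the calculation has a reaction energy that comes to -10.7 kcal/mol between the separate, relaxed molecules of the two sides, in electronic energy at B3LYP-D3(BJ)/def2-SVP in the gas phase. The change of functional gives a reaction energy that comes to -18.7 kcal/mol between the separate, relaxed molecules of the two sides, in electronic energy at PBE0-D3(BJ)/def2-SVP//B3LYP-D3(BJ)/def2-SVP in the gas phase. Next in the sequence stands a reaction energy that comes to -12.5 kcal/mol between the separate, relaxed molecules of the two sides, in electronic energy at ωB97M-V/def2-TZVP//B3LYP-D3(BJ)/def2-SVP in the gas phase. The pair that shares a functional opens with a reaction energy that comes to -11.0 kcal/mol between the separate, relaxed molecules of the two sides, in electronic energy at ωB97X-D/6-311+G(d,p)//B3LYP-D3(BJ)/def2-SVP in the gas phase. It closes with a reaction energy that comes to -9.9 kcal/mol between the separate, relaxed molecules of the two sides, in electronic energy at ωB97X-D/def2-TZVP//B3LYP-D3(BJ)/def2-SVP in the gas phase.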